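The case under discussion is a substituted ring of five carbons, `C[Si:7](C)(C)[C@@H:9]1[CH:5]=[CH:4][CH:1]=[C:2]1Cl`, with two double bonds. C9 is its one saturated ring atom, and it bears a hydrogen and the trimethylsilyl group, attached through Si7. Next to it stands C2, which bears the chlorine and belongs to the double bond C2-C1. The second double bond is C4-C5, and C5 closes the ring back to C9.

In the product, `C[Si:7](C)(C)[C:2]1(Cl)[CH:9]=[CH:5][CH:4]=[CH:1]1`, Si7 sits on C2 beside the chlorine, while C9 keeps its hydrogen and has become a doubly bonded ring carbon. Si7-C9 breaks and Si7-C2 forms. C2-C1 drops to a single bond, as does C4-C5. C9-C5 rises to a double bond, as does C1-C4. The silyl group has therefore passed from one ring carbon to its neighbour, and the chlorine has stayed where it was.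

The saddle point of this shift and the minima on both sides were optimised at B3LYP-D3(BJ)/def2-SVP in the gas phase. Every other level discussed here is a single point on those geometries. Two questions stay open. How high is the barrier to the migration of the silyl group, and how far does that number differ from level to level?

Throughout, energies are given in electronic energy at B3LYP-D3(BJ)/def2-SVP in the gas phase, unless something else is named, and a barrier is counted from the reactant at its lowest located minimum. Three further levels can be set beside the geometry's own. One of them keeps its basis set.

Set against B3LYP-D3(BJ)/def2-SVP, B3LYP/def2-SVP//B3LYP-D3(BJ)/def2-SVP moves the barrier, counted from the reactant at its lowest located minimum, by 0.9 kcal/mol, which counts as about the same, both in electronic energy in the gas phase. The second changes the basis set alone. Set against B3LYP-D3(BJ)/def2-SVP, B3LYP-D3(BJ)/def2-TZVP//B3LYP-D3(BJ)/def2-SVP moves the barrier, counted from the reactant at its lowest located minimum, by 0.3 kcal/mol, which counts as about the same, both in electronic energy in the gas phase. The third brings in another functional on the basis set of the second. Set against B3LYP-D3(BJ)/def2-SVP, PBE0-D3(BJ)/def2-TZVP//B3LYP-D3(BJ)/def2-SVP lowers the barrier, counted from the reactant at its lowest located minimum, by 1.9 kcal/mol, both in electronic energy in the gas phase.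

What, then, are the barriers themselves? The passage of the silyl group from C9 to C2 meets a 19.0 kcal/mol barrier in electronic energy above the reactant at its lowest located minimum at B3LYP-D3(BJ)/def2-SVP in the gas phase. Taking the levels in the same order, the calculation next gives a 19.9 kcal/mol barrier in electronic energy above the reactant at its lowest located minimum at B3LYP/def2-SVP//B3LYP-D3(BJ)/def2-SVP in the gas phase. Then comes a 19.3 kcal/mol barrier in electronic energy above the reactant at its lowest located minimum at B3LYP-D3(BJ)/def2-TZVP//B3LYP-D3(BJ)/def2-SVP in the gas phase, and the third of the further levels yields a 17.1 kcal/mol barrier in electronic energy above the reactant at its lowest located minimum at PBE0-D3(BJ)/def2-TZVP//B3LYP-D3(BJ)/def2-SVP in the gas phase.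

There remain the two ends of the step. How does the product stand against the reactant? The migration carries a reaction energy in electronic energy between the separate, relaxed molecules of the two sides at B3LYP-D3(BJ)/def2-SVP in the gas phase that comes to 4.0 kcal/mol. The next entry in the order is a reaction energy in electronic energy between the separate, relaxed molecules of the two sides at B3LYP/def2-SVP//B3LYP-D3(BJ)/def2-SVP in the gas phase that comes to 4.6 kcal/mol. After it stands a reaction energy in electronic energy between the separate, relaxed molecules of the two sides at B3LYP-D3(BJ)/def2-TZVP//B3LYP-D3(BJ)/def2-SVP in the gas phase that comes to 3.9 kcal/mol. The series closes with a reaction energy in electronic energy between the separate, relaxed molecules of the two sides at PBE0-D3(BJ)/def2-TZVP//B3LYP-D3(BJ)/def2-SVP in the gas phase that comes to 4.9 kcal/mol.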